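Which bonds have to be made and broken, label by label, in `CC(C)C[C:1]1([C:3](=O)[N:4]=[N+:7]=[N-:8])CC1>>CC(C)C[C:1]1([N:4]=[C:3]=O)CC1.[N:7]#[N:8]`? As drawn, from left to right, this step is a Curtius rearrangement. One bond forms, C1-N4. Two bonds break, C1-C3 and N4-N7. Two other bonds stay in place and change their order: C3-N4 rises to a double bond, and N7-N8 rises to a triple bond.

What sits at C1, the atom that takes the new bond? The reactant `CC(C)C[C:1]1([C:3](=O)[N:4]=[N+:7]=[N-:8])CC1` has a three-membered carbon ring, and C1 is one of its three ring atoms. Two ring methylene carbons are bonded to C1, and so is the methylene end of an isobutyl group. The fourth neighbour of C1 is C3, and C1 bears no hydrogen.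

What sits at C3 and along the nitrogen chain? C3 is a carbonyl carbon, with single bonds to C1 and to N4. Its bond to the oxygen is drawn double on both sides of the reaction. N4, N7 and N8 make up an azide group, drawn with double bonds N4-N7 and N7-N8, a formal positive charge on N7 and a formal negative charge on N8.

And the ring and the isobutyl group? Each stays bonded to C1 as drawn, and none of their bonds stands among the changes.

What is new in the products? In `CC(C)C[C:1]1([N:4]=[C:3]=O)CC1`, C1 bears N4 in place of C3, and N4 and C3 now make an isocyanate group, with the oxygen at its end. The second product, `[N:7]#[N:8]`, is dinitrogen, made of N7 and N8.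

Counted from the reactant at its lowest located minimum: electronic energies, gas phase, geometries from B3LYP-D3(BJ)/def2-SVP throughout. 38.5 kcal/mol at B3LYP-D3(BJ)/def2-SVP, 33.1 kcal/mol at B3LYP-D3(BJ)/def2-TZVP: this step's barrier moves by -5.4 kcal/mol between the two. For that change the class's median is -5.7 kcal/mol over 203 steps computed alike; eight of ten lie between -6.8 kcal/mol and -5.2 kcal/mol; this step lies inside that span. In eight of ten or more of these steps the class's median, added to the barrier at B3LYP-D3(BJ)/def2-SVP, gave the barrier at B3LYP-D3(BJ)/def2-TZVP to within 1.1 kcal/mol: on a next step of the class computed alike allow for that much. For this step the sum is 32.8 kcal/mol and the barrier at B3LYP-D3(BJ)/def2-TZVP 33.1 kcal/mol: 0.3 kcal/mol apart, within the allowance.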